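I start with what is drawn. The two reactants are `CC[O-:1]` and `C[CH:6](C)[Br:9]`. O1 carries the negative charge and sits at the end of an ethyl group. C6 holds two methyl groups, one hydrogen and Br9. The products are `CC[O:1][CH:6](C)C` and `[Br-:9]`. I compare the two sides. O1 is now joined to C6, and Br9 has left as an anion with the charge that O1 had. The ethyl group and the two methyl groups are the same on both sides.

I write down the changes. O1-C6 forms. C6-Br9 breaks. Nothing else in the drawing is touched.

Now I set my questions. How high is the barrier? Where on the path does the transition state lie? Do the two bonds change together, or one after the other? Where do the atoms stand at the start of the stretch, and where at its end?

I need my conventions before I read any number. For energies: energies are given in electronic energy at B3LYP-D3(BJ)/ma-def2-SVP (with p functions on hydrogen) in a conductor-like polarizable continuum model of acetonitrile, unless something else is named, and a barrier is counted from the complex of the two partners; the geometries were optimised in that medium too. For bonding: by bond order is meant the Wiberg bond order in the IAO basis.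

I go to the reactant end. There I look at two things in the molecule: the distance between the oxygen and the central carbon, and the state of the bond to bromine. In the calculation, at 2% of the stretch of the path in which the bonds change the electronic energy at B3LYP-D3(BJ)/ma-def2-SVP (with p functions on hydrogen) in a conductor-like polarizable continuum model of acetonitrile is 3.4 kcal/mol above the complex of the two partners, with O1-C6 at 2.86 Å (bond order 0.03), C6-Br9 at 2.12 Å (0.82).

I note that point and move on. The next thing to find is the top of the path. On its position, the transition state lies at 33% of the stretch of the path in which the bonds change. I also want to know how that place ranks in terms of bonding. The computed answer is that judged by how far the bond changes have come, the transition state is early.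

Now the height. The path's own level yields a 7.3 kcal/mol barrier in electronic energy above the complex of the two partners at B3LYP-D3(BJ)/ma-def2-SVP (with p functions on hydrogen) in a conductor-like polarizable continuum model of acetonitrile. A single-point energy on the same geometries puts beside it a 9.6 kcal/mol barrier in electronic energy above the complex of the two partners at ωB97M-V/def2-TZVP//B3LYP-D3(BJ)/ma-def2-SVP (with p functions on hydrogen) in a conductor-like polarizable continuum model of acetonitrile.

I commit to these values and go on to the product end. There I look at the same two distances again, with the ether side and the bromide side in mind. By the computed path, at 100% of the stretch of the path in which the bonds change the electronic energy at B3LYP-D3(BJ)/ma-def2-SVP (with p functions on hydrogen) in a conductor-like polarizable continuum model of acetonitrile is 31.6 kcal/mol below the complex of the two partners, with O1-C6 at 1.59 Å (bond order 0.85), C6-Br9 at 3.07 Å (0.02).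

The two ends are set. One question is still open, the one on the sequence of the two bonds. I want a mark for each bond along the stretch. For the bond to bromine, C6-Br9 reaches half of its change at 37% of the stretch of the path in which the bonds change. For the bond to oxygen, O1-C6 reaches half of its change at 57% of that stretch.

I also ask whether the changes come in separate portions. Here along the path the bonds change in one stage.

That leaves the sequence itself, and on it the result is plain: along the path C6-Br9 changes before O1-C6.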